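`CC(C)/[CH:1]=[S+:4]/[O-:8].Brc1ccc([C:6]#[CH:3])cc1>>CC(C)[C@@H:1]1[S:4][O:8][CH:3]=[C:6]1c1ccc(Br)cc1`

`CC(C)/[CH:1]=[S+:4]/[O-:8].CC(C)(C)[C:6]#[CH:3]>>CC(C)[C@H:1]1[S:4][O:8][CH:3]=[C:6]1C(C)(C)C`

The two reactions drawn here belong to one class: read from left to right, each is a 1,3-dipolar cycloaddition of a sulfine (a thiocarbonyl oxide) to an alkyne.

Same in both the 4-bromophenyl member and the tert-butyl member: the sulfine, and the way the atoms connect. The sulfine carries an isopropyl group and a hydrogen on C1, and C1 is double-bonded to S4, which bears a formal plus charge; O8 is attached to S4 and bears a formal minus charge. So C1, S4 and O8 make up the three-atom unit of the dipole. The partner in each case is a terminal alkyne: C3 carries the hydrogen, C6 carries the substituent, and C6-C3 is the triple bond. Two bonds form: C1-C6 and O8-C3. No atom leaves either partner. C1-S4 drops to a single bond, and C6-C3 is drawn as a double bond in the product.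

The one change is the group on C6. The 4-bromophenyl member has a benzene ring there, with bromine on the ring carbon para to the point of attachment; the tert-butyl member has a quaternary carbon bearing three methyl groups. In both, the group stands directly on C6, an atom that gains a bond. Each product is a five-membered ring running C1, S4, O8, C3, C6 and back to C1. The formal charges are gone, C1 is now a stereocentre bearing the isopropyl group, and the varied group stays on C6, at one end of the ring's double bond.

Electronic energy and the level B3LYP-D3(BJ)/def2-SVP apply to every barrier here; two barriers that lie 1.0 kcal/mol or less apart count as too close to call; the geometries come from the gas phase for both media; a barrier means, for both members, the height above the separated molecules.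

The 4-bromophenyl member comes to a barrier of 9.6 kcal/mol in the gas phase, the tert-butyl member to one of 14.9 kcal/mol; the gap is 5.3 kcal/mol, and the lower barrier is the 4-bromophenyl member's.

For the 4-bromophenyl member the barrier in a conductor-like polarizable continuum model of acetonitrile is 13.1 kcal/mol, for the tert-butyl member it is 18.0 kcal/mol; the 4-bromophenyl member's is the lower by 4.9 kcal/mol.

The 4-bromophenyl member's barrier moves by +3.5 kcal/mol from the gas phase to the conductor-like model of acetonitrile, the tert-butyl member's by +3.1 kcal/mol; the gap, the tert-butyl member's barrier less the 4-bromophenyl member's, goes from +5.3 kcal/mol to +4.9 kcal/mol: a move of 0.4 kcal/mol.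

Taking the counted pairs of the class together, 562 pairs of 457 reactions, by size, the median move is 3.0 kcal/mol for a barrier and 0.4 kcal/mol for a gap, and eight gaps of ten move by 1.0 kcal/mol or less; among the 276 pairs with a called gap in the gas phase the order is the same in the conductor-like model of acetonitrile for 221, the other way round for 1 and too close to call for 54; the count takes in this pair too.

Turning to a further pair of the class, the gap in the conductor-like model of acetonitrile is usually found within 1.0 kcal/mol of the gap in the gas phase; a barrier by itself moves by 3.0 kcal/mol in the median, at least twice as far as a gap (0.4 kcal/mol); these numbers are on the change of medium alone, not on how true the continuum model is.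

This pair's gap moves by 0.4 kcal/mol, within the allowance of 1.0 kcal/mol; and the order stands: the lower barrier is the 4-bromophenyl member's in the gas phase and in the conductor-like model of acetonitrile.

How often such an estimate holds was counted on some computed cases of the class; for further cases it may hold less often.

Oxidised sulfur needs a larger basis than def2-SVP. B3LYP-D3(BJ)/def2-SVP puts the gas-phase barriers too low: on the same geometries ωB97M-V/def2-TZVP gives 21.1 kcal/mol for the 4-bromophenyl member and 25.9 kcal/mol for the tert-butyl member.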